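The reaction `C[C@@H:8]1[CH:3]=[C:4](C2CCC2)[CH2:2][C:6](=O)[O:1]1>>C/[CH:8]=[CH:3]\[C:4](C1CCC1)=[CH2:2].O=[C:6]=[O:1]` carries, as drawn, a methyl group and one hydrogen on C8, and a cyclobutyl group on C4. The step drawn here, read from left to right, is a retro-hetero-Diels-Alder loss of carbon dioxide from a 3,6-dihydro-2-pyranone to a diene. The reactant is a six-membered ring of O1, C6, C2, C4, C3 and C8. C6 is the carbonyl carbon of the ring ester, bonded to the exocyclic oxygen and to the ring oxygen O1. C2 is a methylene carbon between C6 and C4, and C3 bears one hydrogen and is joined to C4 by the ring's double bond. C8 is the stereocentre, bonded to O1 and C3. Two bonds break: C2-C6 and C8-O1 break. C6 leaves with O1 and the exocyclic oxygen as carbon dioxide, in which O1-C6 rises to a double bond. The other four ring carbons make up the diene: C2-C4 rises to a double bond, C3-C8 rises to a double bond, and C4-C3 drops to a single bond. The methyl group and C4 are drawn cis on the double bond between C8 and C3. Each barrier stands above the reactant at its lowest located minimum; the geometries are those optimised in the gas phase, and a solvent model enters by single-point energies on them; one level serves throughout, B3LYP-D3(BJ)/def2-SVP, and the energies are electronic. This step has a barrier of 40.6 kcal/mol in the gas phase and one of 37.2 kcal/mol in a conductor-like polarizable continuum model of acetonitrile: the change of medium shifts the barrier by -3.4 kcal/mol. Among the steps counted for the class, 493 in all, this change of medium moves the barrier by -2.4 kcal/mol in the median; -4.2 kcal/mol to -0.8 kcal/mol covers eight of ten steps; this step belongs to those counted and lies within that span. Where a further step of this class comes in, its barrier in the gas phase less 2.4 kcal/mol stands for the one in the conductor-like model of acetonitrile; the margin on that is 1.8 kcal/mol, the span's greatest distance from the median; the margin tells how well the one medium's barrier can stand in for the other's, nothing on the continuum model's accuracy; at 1.8 kcal/mol the margin is over half of the median's 2.4 kcal/mol: the rule says which way the barrier shifts rather than how far. This step's barrier by the rule is 40.6 kcal/mol less 2.4 kcal/mol, which is 38.2 kcal/mol; computed in the conductor-like model of acetonitrile, the barrier is 37.2 kcal/mol, and that leaves 1.0 kcal/mol, inside the margin; without the 2.4 kcal/mol of the rule the gap is 3.4 kcal/mol.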